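Let us put the step on the board: `CC(C)c1ccc([CH2:8][c:1]2[n:7][o:5][c:2](=O)[o:3]2)cc1>>CC(C)c1ccc([CH2:8][N:7]=[C:1]=[O:3])cc1.O=[C:2]=[O:5]`. As drawn, from left to right, this step is a loss of carbon dioxide from a dioxazolone to an isocyanate (the Lossen type).

The forecaster pictured a five-membered ring that should come apart under heat. It reasoned that N7-O5 should be the weakest bond of that ring.

Let us read the drawing along with it. The ring runs through C1, N7, O5, C2 and O3 and closes back on C1. C2 carries a carbonyl oxygen outside the ring. C1 carries C8, the methylene carbon that links the ring to the para-isopropylphenyl group. On the right-hand side C8 is bonded to N7, and the carbon dioxide is built from C2, O5 and that carbonyl oxygen. C8-N7 forms, while C8-C1, N7-O5 and C2-O3 break. C1-O3 rises to a double bond, and O5-C2 rises to a double bond.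

The forecaster thought that N7 would be acquiring sextet-like character as the ring opens. It reasoned that the incoming C8 would relieve that character. The forecaster expected N7-O5 to be stretched well beyond a normal single bond at the transition state. For the other ring bond the forecaster mistakenly argued that C2 would become carbon dioxide only once both ring oxygens had released it, when in fact only O3 releases C2 and O5 stays bonded to it. The forecaster expected C2-O3 to be only partly broken at the transition state. The forecaster assumed that the shift of C8 would be incomplete at that point too. The forecaster concluded that the transition state should sit in the middle of the path, because N7-O5 would be well stretched while C2-O3 and the shift would be partial. The forecaster assumed that these rings would be thermally robust and would need considerable heating to give up carbon dioxide. It reasoned that the electronic barrier should answer to that robustness.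

Now we turn to the optimised structures, and we begin at the nitrogen-oxygen bond of the ring. The reactant has an N7-O5 distance of 1.41 Å at the reactant end of the path, and the calculation carries that bond to an N7-O5 distance of 1.93 Å at the transition state. The forecast of 2.05 Å for N7-O5 is 0.12 Å longer than the calculated value and counts as a hit.

We move across the ring to the carbon-oxygen bond that opens. The reactant has a C2-O3 distance of 1.38 Å at the reactant end of the path, and the path takes it to a C2-O3 distance of 2.14 Å at the transition state. The forecast of 1.75 Å for C2-O3 is 0.39 Å shorter than the calculated value.

The migrating carbon comes next, with its two bonds written side by side. The calculation has a C8-N7 distance of 2.23 Å beside a C8-C1 distance of 1.58 Å. For reference we add the end points of those two bonds, a C8-N7 distance of 1.45 Å at the product end of the path and a C8-C1 distance of 1.49 Å at the reactant end of the path.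

Distances are one measure and bond orders are another, so the board gets a second column. The bond orders are of Wiberg's kind, in the IAO basis and the charges are IAO charges, at B3LYP-D3(BJ)/def2-SVP. The two bonds at the migrating carbon carry C8-N7 with a bond order of 0.13 at the transition state and C8-C1 with a bond order of 0.80. The two ring bonds that open carry N7-O5 with a bond order of 0.35 and C2-O3 with a bond order of 0.19. The two bonds that end up double carry C1-O3 with a bond order of 1.50 and O5-C2 with a bond order of 1.68.

The ring oxygens deserve a look as well. We set -0.30 e on O3 at the reactant end of the path beside -0.48 e on O3 at the transition state. For the other ring oxygen the pair is -0.22 e on O5 at the reactant end of the path and -0.30 e on O5 at the transition state.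

How far has each bond come? C8-N7 has made 12% of its change in bond order, and C8-C1 has made 21% of its change in bond order. N7-O5 has made 65% of its change in bond order, and C2-O3 has made 80% of its change in bond order. The four forming and breaking bonds have made 45% of their change in bond order on average, with a synchronicity of 0.58 at the transition state. The blind forecast that the transition state would be central holds: the saddle point is central.

We can add the sequence to the board. Along the path the bonds change in one stage, and along the path C8-C1 lags behind N7-O5. Along the path C8-N7 lags behind C2-O3.

That leaves the energy, the one column still empty. Barriers are counted from the reactant at its lowest located minimum; unless something else is named they are given in electronic energy, in the gas phase, at ωB97M-V/def2-TZVP//B3LYP-D3(BJ)/def2-SVP. Over the whole step the calculation places a -35.2 kcal/mol reaction energy in electronic energy between the separate, relaxed molecules of the two sides at ωB97M-V/def2-TZVP//B3LYP-D3(BJ)/def2-SVP in the gas phase. The climb comes out as a 41.9 kcal/mol barrier in electronic energy above the reactant at its lowest located minimum at ωB97M-V/def2-TZVP//B3LYP-D3(BJ)/def2-SVP in the gas phase. The blind forecast of 38.0 kcal/mol for the barrier in electronic energy above the reactant at its lowest located minimum at ωB97M-V/def2-TZVP//B3LYP-D3(BJ)/def2-SVP in the gas phase lies 3.9 kcal/mol under the calculated value.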